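I look at what is drawn: `N#Cc1cccc([N:5]=[N+:2]=[N-:6])c1.O=C(C(F)(F)F)[CH:3]=[CH2:9]>>N#Cc1cccc([N:5]2[N:2]=[N:6][CH2:9][C@@H:3]2C(=O)C(F)(F)F)c1`. N5 carries a benzene ring, and that ring has a cyano group meta to the azide. N2 is the middle nitrogen with the formal plus charge. N6 is the outer nitrogen with the formal minus charge, and it has no substituent. On the alkene, C3 carries a carbonyl group, and that carbonyl carbon carries a trifluoromethyl group. C9 is a methylene end.

The step drawn here, read from left to right, is a 1,3-dipolar cycloaddition of an azide to an alkene.

I count the changes. Two bonds form, N5-C3 and N6-C9. C3-C9 drops to a single bond, and so does N5-N2. In the product, N5, N2, N6, C9 and C3 make a five-membered ring. At the saddle point the reacting atoms form a ring of five atoms, and the carbonyl group on C3 is s-trans to the reacting C3-C9 double bond.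

The saddle point and the minima on both sides were optimised at B3LYP-D3(BJ)/def2-SVP. Every other level is a single point on those structures. How high is the barrier at each level? What does each level give for the reaction energy? How far does each barrier lie from the one at the geometry's own level?

The setting, unless another is named: electronic energy, B3LYP-D3(BJ)/def2-SVP, the gas phase, with a barrier measured from the separated molecules.

I begin with the geometry's own level, where the step has a barrier of 9.6 kcal/mol at B3LYP-D3(BJ)/def2-SVP in the gas phase, in electronic energy, above the separated molecules. The first single point shows a barrier of 19.2 kcal/mol at B3LYP/def2-SVP//B3LYP-D3(BJ)/def2-SVP in the gas phase, in electronic energy, above the separated molecules. I keep the functional name of that pair and switch the basis set, and the calculation reports a barrier of 7.6 kcal/mol at B3LYP-D3(BJ)/6-31G(d)//B3LYP-D3(BJ)/def2-SVP in the gas phase, in electronic energy, above the separated molecules. Now I turn to the two remaining functionals. One level has a barrier of 16.9 kcal/mol at ωB97M-V/def2-TZVP//B3LYP-D3(BJ)/def2-SVP in the gas phase, in electronic energy, above the separated molecules. The other has a barrier of 14.6 kcal/mol at ωB97X-D/def2-SVP//B3LYP-D3(BJ)/def2-SVP in the gas phase, in electronic energy, above the separated molecules.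

Now the reaction energies, level by level in the same order. I start from a reaction energy of -25.1 kcal/mol at B3LYP-D3(BJ)/def2-SVP in the gas phase, in electronic energy, between the separate, relaxed molecules of the two sides. Next comes a reaction energy of -17.1 kcal/mol at B3LYP/def2-SVP//B3LYP-D3(BJ)/def2-SVP in the gas phase, in electronic energy, between the separate, relaxed molecules of the two sides. Then I have a reaction energy of -26.7 kcal/mol at B3LYP-D3(BJ)/6-31G(d)//B3LYP-D3(BJ)/def2-SVP in the gas phase, in electronic energy, between the separate, relaxed molecules of the two sides. The remaining two are a reaction energy of -27.0 kcal/mol at ωB97M-V/def2-TZVP//B3LYP-D3(BJ)/def2-SVP in the gas phase, in electronic energy, between the separate, relaxed molecules of the two sides and a reaction energy of -31.6 kcal/mol at ωB97X-D/def2-SVP//B3LYP-D3(BJ)/def2-SVP in the gas phase, in electronic energy, between the separate, relaxed molecules of the two sides.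

Now I set the barriers against the geometry's own level. At B3LYP-D3(BJ)/def2-SVP, in electronic energy, the D3(BJ) dispersion term lowers the barrier, counted from the separated molecules, by 9.6 kcal/mol. Next, with B3LYP-D3(BJ)/def2-SVP as the reference, B3LYP-D3(BJ)/6-31G(d)//B3LYP-D3(BJ)/def2-SVP gives a barrier, counted from the separated molecules, that is 2.0 kcal/mol lower, in electronic energy in the gas phase. Then, with B3LYP-D3(BJ)/def2-SVP as the reference, ωB97M-V/def2-TZVP//B3LYP-D3(BJ)/def2-SVP gives a barrier, counted from the separated molecules, that is 7.3 kcal/mol higher, in electronic energy in the gas phase. Finally, with B3LYP-D3(BJ)/def2-SVP as the reference, ωB97X-D/def2-SVP//B3LYP-D3(BJ)/def2-SVP gives a barrier, counted from the separated molecules, that is 5.0 kcal/mol higher, in electronic energy in the gas phase.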